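All the forecaster had were the structures of this step and the bonds that change; it saw no energy, length or charge of the calculation. The step as drawn is `Clc1cccc([N:5]=[N+:8]=[N-:4])c1.C[C:7]1=[C:6](C)C(=O)OC1=O>>C[C@:7]12C(=O)OC(=O)[C@@:6]1(C)[N:4]=[N:8][N:5]2c1cccc(Cl)c1`.

As drawn, from left to right, this step is a 1,3-dipolar cycloaddition of an azide to an alkene.

Partner A is `[N-:4]=[N+:8]=[N:5]c1cccc(Cl)c1`, which bears N4, N5 and N8, and partner B is `C[C:7]1=[C:6](C)C(=O)OC1=O`, which bears C6 and C7. N5 carries the chlorinated benzene ring, N4 is the free end of the azide, and N8 stands between them. C6 and C7 share the double bond of a five-membered anhydride ring, and each of them carries a methyl group. Two bonds form, N5-C7 and N4-C6, and C7-C6 and N5-N8 each drop to a single bond. The product thus holds a new five-membered ring of N4, N8, N5, C7 and C6, fused to the anhydride ring along C7-C6.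

What might one make of this from the structures alone? The forecaster reasoned that the two carbonyl groups would draw electron density away from C6 and C7 and speed the addition. The methyl groups should work the other way and push the barrier up. The chlorine should make the azide a little less nucleophilic as well. The forecaster inferred a single estimate for the barrier from these effects.

The forecaster mistook N4, with no aryl group beside it, for the stronger nucleophile, which in an azide is the substituted nitrogen, here N5. On that mistaken premise, N4-C6 should be the shorter forming bond, and N5-C7 should stay the longer one. It reasoned that long forming bonds and a partly pyramidalized alkene would mean an early transition state.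

Now the geometry of the saddle point, where the reacting atoms form a ring of five. The optimised structure has an N5-C7 distance of 2.09 Å at the transition state. The forecast of 2.40 Å for N5-C7 came out 0.31 Å too long.

The other new bond comes next, with an N4-C6 distance of 2.04 Å. The forecast of 2.12 Å for N4-C6 came out 0.08 Å too long, which counts as a hit. The finished ring has an N5-C7 distance of 1.48 Å at the product end of the path and an N4-C6 distance of 1.50 Å.

How far have the bonds come at the saddle point? By bond order is meant the Wiberg bond order in the IAO basis, by charge the IAO charge, at B3LYP-D3(BJ)/def2-SVP. The structure has an N5-C7 bond order of 0.36 at the transition state and an N4-C6 bond order of 0.41. Among the bonds already present in the partners, it has a C7-C6 bond order of 1.33, an N5-N8 bond order of 1.37 and an N4-N8 bond order of 2.06. N5-C7 has made 38% of its change in bond order, and N4-C6 has made 44% of its change in bond order. The two forming bonds have made 41% of their change in bond order on average. The two forming bonds show a synchronicity of 0.93 at the transition state. Along the path the bonds change in one stage. The blind forecast that the transition state would be early does not hold: this is a central transition state.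

What remains is the energy of the step. Unless something else is named, an energy here is an electronic energy at ωB97M-V/def2-TZVP on geometries from B3LYP-D3(BJ)/def2-SVP in the gas phase and a barrier is counted from the complex of the two partners. The step as a whole comes with a -9.5 kcal/mol reaction energy at ωB97M-V/def2-TZVP//B3LYP-D3(BJ)/def2-SVP in the gas phase, in electronic energy, between the minima at the two ends of the path.

What does it take to bring the partners into their shapes at the saddle point? The electronic distortion energy of partner B at B3LYP-D3(BJ)/def2-SVP in the gas phase, 12.4 kcal/mol, is smaller than that of partner A, 25.8 kcal/mol. The 25.8 kcal/mol of electronic energy to distort partner A, the 12.4 kcal/mol of electronic energy to distort partner B and the electronic interaction energy of -24.2 kcal/mol between them add up to the barrier of 14.0 kcal/mol in electronic energy above the separated molecules at B3LYP-D3(BJ)/def2-SVP in the gas phase.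

The last question is the height of the climb from the complex. The calculation arrives at a barrier of 29.1 kcal/mol at ωB97M-V/def2-TZVP//B3LYP-D3(BJ)/def2-SVP in the gas phase, in electronic energy, above the complex of the two partners. The blind forecast of 20.0 kcal/mol for the barrier in electronic energy above the complex of the two partners at ωB97M-V/def2-TZVP//B3LYP-D3(BJ)/def2-SVP in the gas phase came out 9.1 kcal/mol too low.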